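`[H]/N=[C:5](/[NH:2][N:8]=O)[CH3:6]`

Notes to self on this fork. Reactant first: `[H]/N=[C:5](\C)[NH:2][N:8]=[O:7]`. C5 carries the methyl group, an imino nitrogen and N2. The methyl carbon is C6. N2 carries one hydrogen and is bonded to N8, and N8 carries the doubly bonded O7. Two channels leave this one reactant.

Channel 2 is drawn as `[H]/N=[C:5](\C)[NH:2][N:8]=[O:7]>>[H]/N=[C:5](C)/[N+:8]([O-:7])=[N:2]\[H]`. C5-N8 forms and N2-C5 breaks. N8-O7 drops to a single bond and N2-N8 rises to a double bond. The product side is one molecule, with C5 now on N8 and a negative O7 beside a positive N8. At the transition state three of the four labelled atoms form a ring, and a changing bond lies outside it.

Channel 1 is drawn as `[H]/N=[C:5](/[NH:2][N:8]=O)[CH3:6]>>O=[N:8][CH3:6].N=[C:5]=[NH:2]`. C6-N8 forms, while C6-C5 and N2-N8 both break. N2-C5 rises to a double bond. The product side is two molecules: one holds C6, N8 and the oxygen, and the other holds C5 between its two nitrogens. At the transition state the reacting atoms form a ring of four atoms.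

What would one expect from the drawings alone? The forecaster reasoned that a saturated carbon would migrate badly in channel 1. It thought that the methyl carbon would have only one orbital to offer and no lone pair or pi system to help. The forecaster expected a nearly free methyl fragment bridging C5 and N8 at that saddle point. It reasoned that breaking a strong carbon-carbon single bond would add to the demand. For channel 2 the forecaster pictured a trigonal C5 whose pi system could bridge the two nitrogens. It thought that the lone pair on N2 and the oxygen could stabilise the developing charges. It argued that two bonded neighbours would need no long-range motion. The forecaster judged that channel 2 would have the lower barrier. It guessed a definite size for the gap between the two barriers.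

The energies are the RGD1 data set's own, at B3LYP-D3/TZVP; the set assigned each saddle point to its reaction with a trained classifier and reports no path followed from any of them at a DFT level; bond orders and charges are ours, at B3LYP-D3(BJ)/def2-SVP on the data set's geometries. Barriers are counted from the reactant as the data set optimised it on its own; unless something else is named they are given in electronic energy, in the gas phase, at B3LYP-D3/TZVP. The blind forecast that channel 2 would have the lower barrier holds: the barrier in electronic energy at B3LYP-D3/TZVP in the gas phase (above the reactant as the data set optimised it on its own) on channel 1, 77.4 kcal/mol, is higher than that on channel 2, 75.2 kcal/mol. On the size of the gap, the blind forecast of 15.0 kcal/mol for the gap by which channel 2 would lie below the other, both barriers taken in electronic energy at B3LYP-D3/TZVP in the gas phase (above the reactant as the data set optimised it on its own), came out 12.8 kcal/mol too large.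

Next, the two saddle points, one channel at a time. The bond orders are of Wiberg's kind, in the IAO basis, at B3LYP-D3(BJ)/def2-SVP on the data set's geometries.

Channel 2 has one forming and one breaking bond to check. C5-N8 has made 42% of its change in bond order at the transition state of channel 2, and N2-C5 has made 68% of its change in bond order. N2-C5 is further along than C5-N8 at the transition state of channel 2. On average the two forming and breaking bonds stand at 55% of their change in bond order at the transition state of channel 2.

Channel 1 has three bonds to check: C6-N8, C6-C5 and N2-N8. C6-N8 has made 36% of its change in bond order at the transition state of channel 1, C6-C5 has made 62% of its change in bond order, and N2-N8 has made 61% of its change in bond order. At the transition state of channel 1, C6-N8 is less advanced than C6-C5, and at the transition state of channel 1, C6-N8 is less advanced than N2-N8. For the two breaking bonds, at the transition state of channel 1, C6-C5 and N2-N8 are about equally far along. On average the three forming and breaking bonds stand at 53% of their change in bond order at the transition state of channel 1.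

Back to the two barriers: the barrier in electronic energy at B3LYP-D3/TZVP in the gas phase (above the reactant as the data set optimised it on its own) of channel 2 lies 2.2 kcal/mol below that of channel 1. No winner is named among these channels: the data set holds further channels from this reactant that are not told here.

What sets the two saddle points apart in the calculation? Set side by side, the synchronicity at the transition state of channel 2, 0.77, is smaller than that at the transition state of channel 1, 0.84. As to where each saddle point sits between its two sides, the transition state is central in both channels. Last note, on the two reaction energies: the reaction energy in electronic energy at B3LYP-D3/TZVP in the gas phase (between the molecules of the two sides, each as the data set optimised it on its own) on channel 2, 17.3 kcal/mol, is lower than that on channel 1, 24.9 kcal/mol.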